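Let me begin with the bonds. In `C[N+:9]([BH-:8](c1ccco1)c1ccco1)=[CH2:6]>>C[N:9]([B:8](c1ccco1)c1ccco1)[CH3:6]`, H8-C6 forms and B8-H8 breaks. That moves H8 from B8 to C6. I want to see where those two atoms stand. B8 holds H8, N9 and two furan rings, each attached through the ring carbon beside the oxygen. N9 holds a methyl group, B8 and C6, and C6 is a methylene end doubly bonded to N9. B8 carries a formal minus charge. N9 carries a formal plus charge. B8 and C6 are both joined to N9, and H8 has to pass from one neighbour of N9 to the other. C6-N9 drops to a single bond. C6 ends as a second methyl group on N9. N9 stays joined to B8 on both sides of the arrow. B8 is left with three neighbours, and both formal charges are gone. The two rings are drawn alike on both sides.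

As drawn, from left to right, this step is a hydride shift from boron to carbon in the Lewis adduct of a borane and an imine.

The step starts from the Lewis adduct of the borane and the imine, and the B-N bond stays; the saddle point and the path are computed here for that adduct alone, in the gas phase.

Now I list what is open. How high is the saddle point between these two ends? Which number do I call the barrier? Does that number move when I change the method on the same geometries? Does it move inside a surrounding medium? Where does the step lead?

I fix my convention now: energies are given in electronic energy at ωB97M-V/def2-TZVP//B3LYP-D3(BJ)/def2-SVP in the gas phase and a barrier is counted from the reactant at its lowest located minimum, unless something else is named. The climb to the saddle point comes out as a 32.5 kcal/mol barrier at ωB97M-V/def2-TZVP//B3LYP-D3(BJ)/def2-SVP in the gas phase, in electronic energy, above the reactant at its lowest located minimum.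

That is my reference. Next I hold the geometries still and swap the method.

On the geometries optimised at B3LYP-D3(BJ)/def2-SVP, the saddle point's and those of the minima on both sides, the barrier in electronic energy above the reactant at its lowest located minimum in the gas phase comes to 33.0 kcal/mol at B3LYP-D3(BJ)/def2-SVP, 33.4 kcal/mol at B3LYP/6-31G(d), 32.8 kcal/mol at ωB97X-D/def2-SVP and 32.5 kcal/mol at ωB97M-V/def2-TZVP.

I take the comparisons one at a time, each against the method that made the geometries. From B3LYP-D3(BJ)/def2-SVP to B3LYP/6-31G(d)//B3LYP-D3(BJ)/def2-SVP the barrier, counted from the reactant at its lowest located minimum, moves by 0.4 kcal/mol: the two values count as about the same; both barriers are in electronic energy in the gas phase. Now the second comparison, on the same footing. From B3LYP-D3(BJ)/def2-SVP to ωB97X-D/def2-SVP//B3LYP-D3(BJ)/def2-SVP the barrier, counted from the reactant at its lowest located minimum, moves by 0.2 kcal/mol: the two values count as about the same; both barriers are in electronic energy in the gas phase.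

Last comes the surrounding medium. There are two media here, each in two continuum models, and I go through all four shifts. I start with one medium. The barrier, counted from the reactant at its lowest located minimum, rises by 2.0 kcal/mol on the way from the gas phase into a conductor-like polarizable continuum model of acetonitrile, at B3LYP-D3(BJ)/def2-SVP, in electronic energy. With the other model, the barrier, counted from the reactant at its lowest located minimum, rises by 1.9 kcal/mol on the way from the gas phase into the SMD (solvation model based on density) continuum model of acetonitrile, at B3LYP-D3(BJ)/def2-SVP, in electronic energy. Then I turn to the second medium. The barrier, counted from the reactant at its lowest located minimum, rises by 1.1 kcal/mol on the way from the gas phase into a conductor-like polarizable continuum model of toluene, at B3LYP-D3(BJ)/def2-SVP, in electronic energy. With the other model, the barrier, counted from the reactant at its lowest located minimum, moves by 0.8 kcal/mol on the way from the gas phase into the SMD (solvation model based on density) continuum model of toluene, at B3LYP-D3(BJ)/def2-SVP, in electronic energy: the two values count as about the same.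

One question remains: where does the step lead, now that the former H8 is on C6?

The step shows a -30.8 kcal/mol reaction energy at ωB97M-V/def2-TZVP//B3LYP-D3(BJ)/def2-SVP in the gas phase, in electronic energy, between the minima at the two ends of the path.

It also shows a -33.8 kcal/mol reaction energy at B3LYP-D3(BJ)/def2-SVP in the gas phase, in electronic energy, between the minima at the two ends of the path.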